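The bonds that have to be made and broken can be read from the labelled atoms of the reaction as drawn: `CO[CH:3]=[C:1]=O.C1C[CH:2]=[CH:9]O1>>CO[C@@H:3]1[C:1](=O)[C@@H:9]2OCC[C@H:2]12`. The step drawn here, read from left to right, is a [2+2] cycloaddition of a ketene with an alkene to a cyclobutanone. Two molecules stand on the left. One is methoxyketene, an open chain in which C3 and C1 are joined by a double bond and C1 also bears a doubly bonded oxygen. The other is dihydrofuran, a five-membered cyclic ether whose one double bond joins C2 and C9. One molecule stands on the right: a bicyclic ketone, in which a four-membered ring is fused to a five-membered ether ring. Two bonds form, C3-C2 and C1-C9, and each joins a carbon of the ketene to a carbon of the ether. C3-C1 drops to a single bond, and C9-C2 drops to a single bond. Both atom pairs stay bonded in the product, and C9-C2 is the bond that the two rings share. At the reacting atoms, C3 carries the methoxy group and one hydrogen, while C9 carries the ring oxygen and one hydrogen. C2 carries a ring methylene group and one hydrogen. The new bonds therefore link the methoxy-bearing C3 to C2 and the ketone carbon C1 to the oxygen-bearing C9. C3, C9 and C2 are drawn as stereocentres in the product. The two reaction energies told here are taken between the separate, relaxed molecules of the two sides, as the product side's energy less the reactant side's; throughout this class two molecules become one; geometries, harmonic frequencies and energies are all computed at B3LYP-D3(BJ)/def2-SVP in the gas phase. This step's reaction energy is -35.4 kcal/mol in electronic energy and -31.1 kcal/mol with zero-point energy: a correction of +4.3 kcal/mol. Zero-point energy is what vibrations hold even at absolute zero; two molecules end as one, so free motion has turned into further vibrations, and the product side holds more zero-point energy. For the 22,029 computed steps of whatever class in which two molecules become one, the largest with 28 non-hydrogen atoms, the corrections have their median at +4.5 kcal/mol; +3.4 kcal/mol to +5.6 kcal/mol holds four in five; a step of an unknown class can go by this: add 4.5 kcal/mol to its electronic reaction energy, give or take 1.1 kcal/mol. That margin comes from the classes counted, most of them cycloadditions, and holds less often outside them. In this class by itself 85 steps are counted: a median correction of +4.1 kcal/mol, with four in five from +3.5 kcal/mol to +5.0 kcal/mol; the step told here stands inside that range. To estimate the reaction energy with zero-point energy of a further step of this class, add 4.1 kcal/mol to its electronic reaction energy and allow 0.9 kcal/mol (how far that range reaches from its median); the two margins come from how far the corrections scatter; the error of the level itself is in neither. The coarser rule, worked on this step, gives -30.9 kcal/mol where the calculation has -31.1 kcal/mol: 0.2 kcal/mol apart, inside the coarser rule's margin of 1.1 kcal/mol. The class's rule yields -35.4 kcal/mol plus 4.1 kcal/mol, that is -31.3 kcal/mol, and leaves 0.2 kcal/mol to the computed -31.1 kcal/mol: inside the class's margin of 0.9 kcal/mol; on this step neither rule is the closer.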